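`Fc1ccccc1[C:9]1=[CH:4][CH2:6][C:1](=[O:8])[CH2:3]1>>[O+:8]#[C-:1].Fc1ccccc1[C:9]([CH:4]=[CH2:6])=[CH2:3]`

`Cl[C:9]1=[CH:4][CH2:6][C:1](=[O:8])[CH2:3]1>>[O+:8]#[C-:1].Cl[C:9]([CH:4]=[CH2:6])=[CH2:3]`

Taken from left to right as drawn, the one reaction is a cheletropic loss of carbon monoxide from a cyclic ketone to a diene and so is the other.

In the 2-fluorophenyl member and the chloro member alike, the left-hand side is one molecule, a five-membered cyclic ketone with one double bond in the ring, and the right-hand side is two molecules, carbon monoxide and an open-chain diene. The ring runs through C1, C3, C9, C4 and C6 and closes back on C1, with O8 on C1. Two bonds break, C6-C1 and C3-C1, and these are the two ring bonds of the carbonyl carbon. C1-O8, drawn double on the left-hand side, is drawn triple on the right-hand side, with a formal charge on each of its atoms. C6-C4 rises to a double bond, as does C9-C3, and C4-C9 drops to a single bond. The diene is the chain C3, C9, C4, C6, with C3 and C6 as its methylene ends. The one group that is changed stands on C9: a 2-fluorophenyl group in the 2-fluorophenyl member, a chlorine atom in the chloro member. On the left-hand side, C9 is a ring carbon of the double bond and a neighbour of C3, which is an end of a breaking bond. On the right-hand side, the group is on the same atom, now an inner carbon of the diene. It is thus on an atom whose bonds change on both sides.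

Which member has the lower, that is the more negative, reaction energy is said only for differences above 1.0 kcal/mol; one definition serves both members: right-hand side less left-hand side, taken between the separate, relaxed molecules of the two sides; the reaction energies compared are electronic ones, from the single level B3LYP-D3(BJ)/def2-SVP; the structures of reactants and products were optimised once, in the gas phase, and both media use them. The 2-fluorophenyl member's reaction energy in the gas phase amounts to 32.8 kcal/mol, the chloro member's to 28.3 kcal/mol; the chloro member's reaction energy is the lower of the two, by 4.5 kcal/mol. The reaction energies in a conductor-like polarizable continuum model of toluene are 33.8 kcal/mol (the 2-fluorophenyl member) and 29.4 kcal/mol (the chloro member); the chloro member's reaction energy is the lower of the two, by 4.4 kcal/mol. Subtracting the 2-fluorophenyl member's reaction energy from the chloro member's gives the energy of a formal exchange: the chloro member's reaction forwards, the 2-fluorophenyl member's backwards. As the medium changes, the 2-fluorophenyl member's reaction energy shifts by +1.0 kcal/mol, the chloro member's by +1.1 kcal/mol; with its sign, the difference is -4.5 kcal/mol before and -4.4 kcal/mol after the change, 0.1 kcal/mol apart. For this class the count runs over 320 pairs, which draw on 264 reactions: one reaction energy shifts by 1.3 kcal/mol and a pair's difference by 0.2 kcal/mol (median sizes); in eight pairs out of ten the difference changes by 0.4 kcal/mol at most; a lower member is named in the gas phase in 192 pairs; in the conductor-like model of toluene that member stays lower in 178, gives way in none, and the call is too close in 14; that count includes this pair. If a further pair from the class is to be judged, the difference in the gas phase serves as the estimate in the conductor-like model of toluene, to within 0.4 kcal/mol eight times out of ten; the lower member stays the lower in 178 of 192 pairs that can be ranked; the 0.2 kcal/mol of a difference compares with 1.3 kcal/mol for a reaction energy on its own: at least double; the 0.4 kcal/mol reflects how the differences scatter, not how accurate the continuum model is. Carried over unchanged, this pair's difference would be off by 0.1 kcal/mol, within the 0.4 kcal/mol allowed; the chloro member stays the lower member, in the gas phase and in the conductor-like model of toluene.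

How often such an estimate holds was counted on some computed cases of the class; for further cases it may hold less often.

On the same geometries the more reliable ωB97M-V/def2-TZVP gives gas-phase reaction energies of +26.5 kcal/mol for the 2-fluorophenyl member and +24.0 kcal/mol for the chloro member.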